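Let us put the step on the board: `Fc1ccc([N:8]=[N+:1]=[N-:4])cc1.C[C:2](C)=[CH:7]OC(F)(F)F>>C[C:2]1(C)[N:4]=[N:1][N:8](c2ccc(F)cc2)[C@@H:7]1OC(F)(F)F`. On the azide, N8 carries the fluorophenyl ring, N4 is the end nitrogen, and N1 stands between them. On the alkene, C7 carries one hydrogen and the trifluoromethoxy group, while C2 carries two methyl groups. Two bonds form, N8-C7 and N4-C2, and the atoms C2, N4, N1, N8 and C7 close a ring in the product. C7-C2 drops to a single bond, and so does N8-N1.

The step drawn here, read from left to right, is a 1,3-dipolar cycloaddition of an azide to an alkene.

We take the saddle point and the minima on both sides as optimised at B3LYP-D3(BJ)/def2-SVP in the gas phase. At the saddle point the reacting atoms form a ring of five atoms. Every other level we discuss is a single point on this set of structures. How high is the barrier for these two molecules? And how far does that number differ from one level to another? Unless something else is named, barriers are counted from the separated molecules and given in electronic energy, in the gas phase, at B3LYP-D3(BJ)/def2-SVP.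

For our reference, the calculation finds a barrier of 15.1 kcal/mol in electronic energy above the separated molecules at B3LYP-D3(BJ)/def2-SVP in the gas phase. Now we keep the structures and turn to the single points. On the board we begin with a barrier of 23.2 kcal/mol in electronic energy above the separated molecules at B3LYP/6-31G(d)//B3LYP-D3(BJ)/def2-SVP in the gas phase. Next to it we write down a barrier of 24.7 kcal/mol in electronic energy above the separated molecules at B3LYP/def2-SVP//B3LYP-D3(BJ)/def2-SVP in the gas phase. The range-separated level comes last on our list, with a barrier of 19.6 kcal/mol in electronic energy above the separated molecules at ωB97X-D/def2-SVP//B3LYP-D3(BJ)/def2-SVP in the gas phase.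

Now the reaction energies, in the same order. For the reference, we have a -30.5 kcal/mol reaction energy in electronic energy between the separate, relaxed molecules of the two sides at B3LYP-D3(BJ)/def2-SVP in the gas phase. The two single points that follow on the board give a -22.9 kcal/mol reaction energy in electronic energy between the separate, relaxed molecules of the two sides at B3LYP/6-31G(d)//B3LYP-D3(BJ)/def2-SVP in the gas phase and a -21.3 kcal/mol reaction energy in electronic energy between the separate, relaxed molecules of the two sides at B3LYP/def2-SVP//B3LYP-D3(BJ)/def2-SVP in the gas phase. Beside them we write a -37.4 kcal/mol reaction energy in electronic energy between the separate, relaxed molecules of the two sides at ωB97X-D/def2-SVP//B3LYP-D3(BJ)/def2-SVP in the gas phase.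

We go back to the barriers and set each one beside the value on the geometry's own level, taking the levels as before. With B3LYP-D3(BJ)/def2-SVP as the reference, B3LYP/6-31G(d)//B3LYP-D3(BJ)/def2-SVP gives a barrier, counted from the separated molecules, that is 8.1 kcal/mol higher, in electronic energy in the gas phase. Moving along the board, with B3LYP-D3(BJ)/def2-SVP as the reference, B3LYP/def2-SVP//B3LYP-D3(BJ)/def2-SVP gives a barrier, counted from the separated molecules, that is 9.6 kcal/mol higher, in electronic energy in the gas phase. And for the remaining level, with B3LYP-D3(BJ)/def2-SVP as the reference, ωB97X-D/def2-SVP//B3LYP-D3(BJ)/def2-SVP gives a barrier, counted from the separated molecules, that is 4.5 kcal/mol higher, in electronic energy in the gas phase.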